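Start with the two rings as drawn: `COC(=O)[C:5]1=[C:3](c2ccccc2F)[N:2](C)[C:6](=[O:4])[C:8]1=[O:7]` for the 2-fluorophenyl member and `COC(=O)O[C:3]1=[C:5](C(=O)OC)[C:8](=[O:7])[C:6](=[O:4])[N:2]1C` for the methoxycarbonyloxy member. Each ring has five atoms. N2 carries a methyl group, C5 carries the ester group, and C6 and C8 are neighbouring ring carbonyl carbons, with O4 on C6 and O7 on C8. The only difference is the group on C3. In the 2-fluorophenyl member, C3 is joined to a carbon of a benzene ring, and the fluorine stands on the ring carbon next to that point of attachment. In the methoxycarbonyloxy member, C3 is joined to an oxygen, and that oxygen carries a carbonyl group with a methoxy group on it.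

The step, shown here for the first member, is `COC(=O)[C:5]1=[C:3](c2ccccc2F)[N:2](C)[C:6](=[O:4])[C:8]1=[O:7]>>COC(=O)[C:5](/[C:3](c1ccccc1F)=[N:2]/C)=[C:8]=[O:7].[C-:6]#[O+:4]`. Two bonds break, N2-C6 and C6-C8, and C6 leaves with O4 as carbon monoxide. As drawn, N2-C3 rises to a double bond, C3-C5 drops to a single bond, C5-C8 rises to a double bond and C6-O4 rises to a triple bond. The ring has opened to a chain with an imine at C3 and a ketene at C8.

The varied group therefore sits on an atom that gains or loses no bond as drawn. C3 is bonded to N2, one end of the breaking bond N2-C6, while C6-C8 lies across the ring from C3.

What does swapping this group do to the barrier? Does it touch N2-C6, the breaking bond nearest to it, or does it reach across the ring to C6-C8? Does the charge on N2 shift? Where does the step end in each case?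

For the energies, barriers are counted from the reactant at its lowest located minimum; unless something else is named they are given in electronic energy, in the gas phase, at ωB97M-V/def2-TZVP//B3LYP-D3(BJ)/def2-SVP. On the barrier itself, from the 2-fluorophenyl member to the methoxycarbonyloxy member the barrier in electronic energy above the reactant at its lowest located minimum at ωB97M-V/def2-TZVP//B3LYP-D3(BJ)/def2-SVP in the gas phase goes down by 3.2 kcal/mol, from 42.7 kcal/mol to 39.5 kcal/mol.

Now the two transition states, side by side. Here bond orders are Wiberg bond orders in the IAO basis and charges are IAO charges, at B3LYP-D3(BJ)/def2-SVP. Beginning at N2-C6 and the two carbons of the leaving end, the two members are about the same in the N2-C6 distance, the charge on C6 and the charge on C8, all at the transition state.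

Across the ring, at the second breaking bond, C6-C8 at the transition state of the methoxycarbonyloxy member, 2.23 Å, is shorter than that bond at the transition state of the 2-fluorophenyl member, 2.27 Å. Back at the nitrogen next to the changed carbon, the charge on N2 at the transition state of the methoxycarbonyloxy member, -0.25 e, is more negative than that at the transition state of the 2-fluorophenyl member, -0.22 e.

Where do these saddle points stand on the path? In the calculation, the transition state is late in both members.

Then the end of the step, with the open chain and carbon monoxide apart: the reaction energy in electronic energy between the separate, relaxed molecules of the two sides at ωB97M-V/def2-TZVP//B3LYP-D3(BJ)/def2-SVP in the gas phase for the 2-fluorophenyl member, 28.4 kcal/mol, is higher than that for the methoxycarbonyloxy member, 24.8 kcal/mol.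

One more look at the barriers, this time with the method used for the geometries: the barrier in electronic energy above the reactant at its lowest located minimum at B3LYP-D3(BJ)/def2-SVP in the gas phase for the 2-fluorophenyl member, 45.4 kcal/mol, is higher than that for the methoxycarbonyloxy member, 42.4 kcal/mol.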